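`COC(=O)[C:8]#[N+:7][O-:2].O=S(=O)(c1ccc(Cl)cc1)[C:9]#[N:3]`

Note to self, on what "the barrier" of one saddle point means. Start with the drawn groups. In the first partner, C8 carries the methyl ester group and is triply bonded to N7; N7 bears the formal positive charge and holds O2, which bears the formal negative charge. In the second partner, C9 carries the sulfonyl group with its chlorophenyl ring and is triply bonded to N3. The step as drawn: `COC(=O)[C:8]#[N+:7][O-:2].O=S(=O)(c1ccc(Cl)cc1)[C:9]#[N:3]>>COC(=O)[c:8]1[n:7][o:2][c:9](S(=O)(=O)c2ccc(Cl)cc2)[n:3]1`. As drawn, from left to right, this step is a 1,3-dipolar cycloaddition of a nitrile oxide to a cyano group. Two bonds form, C8-N3 and O2-C9. The new ring in the product has five members, with the ester group on C8 and the sulfonyl group on C9. In the transition state the reacting atoms form a ring of five atoms.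

What is open: how high is the barrier of this step? From which starting point is it counted? How far does the number move from one level to another on the same structures, and from one medium to another?

From here on, unless the sentence names something else, read every energy as electronic energy at ωB97M-V/def2-TZVP on geometries from B3LYP-D3(BJ)/def2-SVP in the gas phase and every barrier as measured from the separated molecules. On that footing the calculation puts the step at a barrier of 11.5 kcal/mol above the separated molecules, in electronic energy at ωB97M-V/def2-TZVP//B3LYP-D3(BJ)/def2-SVP in the gas phase.

The two partners also form a complex, and that minimum is a starting point of its own. The same saddle point, seen from there, has a barrier of 19.9 kcal/mol above the complex of the two partners, in electronic energy at ωB97M-V/def2-TZVP//B3LYP-D3(BJ)/def2-SVP in the gas phase. How far apart do the two zeros lie at the geometry's own level? Counted from the complex of the two partners the barrier in electronic energy at B3LYP-D3(BJ)/def2-SVP in the gas phase is 11.1 kcal/mol higher than counted from the separated molecules. The depth of the complex is no sharp number here: in a double-zeta basis close partners borrow each other's basis functions, and that lowers both the complex and the transition state by a few kcal/mol against the separated molecules.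

Now hold the structures fixed and change the level. Level after level on the same structures (the saddle point and the minima on both sides, from B3LYP-D3(BJ)/def2-SVP), the barrier in electronic energy above the separated molecules in the gas phase reads 7.4 kcal/mol at B3LYP-D3(BJ)/def2-SVP, 12.2 kcal/mol at M06-2X/6-311+G(d,p), 7.8 kcal/mol at PBE0-D3(BJ)/def2-SVP, 10.4 kcal/mol at PBE0-D3(BJ)/def2-TZVP and 11.5 kcal/mol at ωB97M-V/def2-TZVP. Now the shifts against the geometry's own level, one at a time. To begin with, going from B3LYP-D3(BJ)/def2-SVP to M06-2X/6-311+G(d,p)//B3LYP-D3(BJ)/def2-SVP, in electronic energy in the gas phase, raises the barrier, counted from the separated molecules, by 4.8 kcal/mol. Next, going from B3LYP-D3(BJ)/def2-SVP to PBE0-D3(BJ)/def2-SVP//B3LYP-D3(BJ)/def2-SVP, in electronic energy in the gas phase, moves the barrier, counted from the separated molecules, by 0.4 kcal/mol: the two values count as about the same. Then, going from B3LYP-D3(BJ)/def2-SVP to PBE0-D3(BJ)/def2-TZVP//B3LYP-D3(BJ)/def2-SVP, in electronic energy in the gas phase, raises the barrier, counted from the separated molecules, by 3.0 kcal/mol.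

Last come the continuum media. First, at B3LYP-D3(BJ)/def2-SVP, in electronic energy, a conductor-like polarizable continuum model of acetonitrile in place of the gas phase raises the barrier, counted from the separated molecules, by 2.2 kcal/mol. With a second model of that solvent, at B3LYP-D3(BJ)/def2-SVP, in electronic energy, the SMD (solvation model based on density) continuum model of acetonitrile in place of the gas phase raises the barrier, counted from the separated molecules, by 1.4 kcal/mol. Then, at B3LYP-D3(BJ)/def2-SVP, in electronic energy, a conductor-like polarizable continuum model of toluene in place of the gas phase raises the barrier, counted from the separated molecules, by 1.2 kcal/mol.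

Where does the step lead? The path shows a reaction energy that comes to -44.4 kcal/mol between the minima at the two ends of the path, in electronic energy at B3LYP-D3(BJ)/def2-SVP in the gas phase. The step has a reaction energy that comes to -52.2 kcal/mol between the minima at the two ends of the path, in electronic energy at ωB97M-V/def2-TZVP//B3LYP-D3(BJ)/def2-SVP in the gas phase.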